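Bonds to make and break, read off `CC(=O)N(C)[C:1](=[CH2:8])[N-:7][N+:6]#[C:3]C>>CC(=O)N(C)[C:1]1=[N:7][N:6]=[C:3](C)[CH2:8]1`: C3-C8 is the one new bond, and no bond is cut outright. The reactant is an open chain with formal charges on two neighbouring nitrogens. C8 is a methylene end, double-bonded to C1. C1 carries two nitrogens: N7 and an amide nitrogen that bears a methyl group and an acetyl group. N7 has the formal minus charge and is joined to N6, which has the formal plus charge and a triple bond to C3. C3 carries a methyl group. The chain runs C8, C1, N7, N6, C3, so its two ends are the atoms that meet. C3-C8 forms between those ends. In the same step C1-C8 drops to a single bond, N7-C1 rises to a double bond, and C3-N6 goes from triple to double. The formal charges on N7 and N6 are gone. The product is a neutral ring of five atoms. C8 is now the ring's methylene group, bonded to C1 and C3.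

As drawn, this reaction is a 1,5-electrocyclisation of an N-vinyl nitrile imine; a card (a summary in numbers, counted over reactions of one class) of that class is counted over 36 such reactions that we have computed ourselves; all of them start from an N-vinyl nitrile imine with methyl on the nitrile carbon and a group on the vinyl carbon that bears nitrogen. The setting: electronic energy, ωB97M-V/def2-TZVP//B3LYP-D3(BJ)/def2-SVP, the gas phase; a barrier is measured from the minimum at the reactant end of the path. The card's barriers have a median of 14.4 kcal/mol; eight of ten lie between 12.4 kcal/mol and 15.4 kcal/mol. The card's test on itself: each member is left out in turn and given the median of the others; the mean absolute error is 0.9 kcal/mol, and 86% of the estimates lie within two kcal/mol. The estimate for this reaction is 14.4 kcal/mol: the median of the members beside it. The calculation on this reaction itself puts the barrier at 11.0 kcal/mol. That lies under the lower end of the span of the card's middle eight tenths. 3.4 kcal/mol too high: so the estimate came out, a miss larger than the card's mean error of 0.9 kcal/mol. At the saddle point, the card has C3-C8 between 2.40 Å and 2.48 Å in eight of ten reactions and estimates 2.41 Å; calculated: 2.48 Å.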